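How high is the barrier for `CN(C)C(=O)[C:1]1=[CH:5][C@@H:9](C)[C:6](=[O:2])[CH2:3]1>>CN(C)C(=O)[C:1](/[CH:5]=[CH:9]/C)=[CH2:3].[C-:6]#[O+:2]`, and what does the molecule look like at the top of that climb?

The forecaster reasoned that the two bonds to C6 would be unequal. Let us read the drawing slowly to see what that thought starts from. The five-membered ring holds C1, C5, C9, C6 and C3, with the ketone carbon C6 between C9 and C3. C9 carries a methyl group, C3 is a plain methylene, C1 and C5 share the ring double bond, and the dimethylamide group stands on C1.

The step drawn here, read from left to right, is a cheletropic loss of carbon monoxide from a cyclic ketone to a diene.

So C9-C6 and C3-C6 break, C9-C5 and C1-C3 rise to double bonds, C5-C1 drops to a single bond, C6-O2 rises to a triple bond, and C6 leaves with O2 as carbon monoxide. On the right of the arrow, the open chain keeps the methyl group on C9 and the amide group on C1, and C3 has become a terminal methylene.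

Now follow the forecaster's reasoning a little further. The forecaster argued that the methyl group on C9 would stabilise radical-like or positive character better than the bare methylene at C3. It concluded that C9-C6 should have stretched further than C3-C6 at the saddle point. It pictured that saddle point in the middle of the path, with both bonds to C6 lengthened. For the height of the climb, the forecaster reasoned that breaking two sigma bonds at once would be the main cost. The new pi bonds should pay back only part of that cost. It judged that opening the ring would bring little relief. The forecaster expected the amide group to lower the climb a little by helping to stabilise the emerging conjugated diene.

Let us take the optimised structures in the same spirit, one question at a time, beginning with the bond to the methyl-bearing carbon. The path runs from a C9-C6 distance of 1.54 Å at the reactant end of the path to a C9-C6 distance of 2.24 Å at the transition state. The forecast of 2.36 Å for C9-C6 was 0.12 Å too long, which counts as a hit.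

Next comes the bond on the methylene side. Here the calculation goes from a C3-C6 distance of 1.53 Å at the reactant end of the path to a C3-C6 distance of 2.03 Å at the transition state. The forecast of 2.12 Å for C3-C6 was 0.09 Å too long, which counts as a hit. Side by side, C3-C6 at the transition state, 2.03 Å, is shorter than C9-C6, 2.24 Å.

Distances are one measure of what a bond is doing, and bond orders and charges are another. The bond orders are of Wiberg's kind, in the IAO basis and the charges are IAO charges, at B3LYP-D3(BJ)/def2-SVP. At the two breaking bonds we find a C9-C6 bond order of 0.33 at the transition state and a C3-C6 bond order of 0.45. Along the carbon chain that stays behind, the calculation has a C9-C5 bond order of 1.45, a C1-C3 bond order of 1.36 and a C5-C1 bond order of 1.36. The departing carbonyl group reaches a C6-O2 bond order of 2.27. Its carbon goes from C6 with a charge of 0.39 e at the reactant end of the path to C6 with a charge of 0.21 e at the transition state.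

The mode that carries the molecule over the pass has a single imaginary frequency of 484i cm-1. C9-C6 makes up 30% of the stretching of the two breaking bonds in the imaginary mode, and C3-C6 makes up 70% of the stretching of the two breaking bonds in the imaginary mode.

How far along is each bond, then? C9-C6 has covered 65% of the way to its product bond order at the transition state, and C3-C6 has covered 53% of the way to its product bond order. On average the two breaking bonds stand at 59% of their change in bond order. Alongside that stands a synchronicity of 0.90 at the transition state. The blind forecast that the transition state would be central holds: the saddle point is central. Along the path the bonds change in one stage.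

What remains is the energy, and it needs its convention first. Energies are given in electronic energy at ωB97M-V/def2-TZVP//B3LYP-D3(BJ)/def2-SVP in the gas phase, unless something else is named, and a barrier is counted from the minimum at the reactant end of the path. Over the whole step the calculation has a reaction energy of 24.1 kcal/mol in electronic energy between the minima at the two ends of the path at ωB97M-V/def2-TZVP//B3LYP-D3(BJ)/def2-SVP in the gas phase. For the climb itself, several levels can be set beside each other. The barrier in electronic energy above the minimum at the reactant end of the path in the gas phase, always with the saddle point and the minima on both sides as optimised at B3LYP-D3(BJ)/def2-SVP, comes to 50.0 kcal/mol at B3LYP-D3(BJ)/def2-SVP, 48.2 kcal/mol at B3LYP-D3(BJ)/6-31G(d), 51.3 kcal/mol at M06-2X/6-31G(d), 54.9 kcal/mol at ωB97X-D/6-311+G(d,p) and 52.2 kcal/mol at ωB97M-V/def2-TZVP. The blind forecast of 43.0 kcal/mol for the barrier in electronic energy above the minimum at the reactant end of the path at ωB97M-V/def2-TZVP//B3LYP-D3(BJ)/def2-SVP in the gas phase was 9.2 kcal/mol too low.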